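`CC(C)[C:6]#[N+:7][O-:8].C/[CH:5]=[CH:9]/C`

Two bonds have to be made, and they tie the two molecules into a ring: C6-C5 forms between the carbon of the nitrile oxide and one alkene carbon, and O8-C9 forms between the oxygen of the nitrile oxide and the other alkene carbon. No bond breaks outright. In the same step, C5-C9 drops to a single bond, and C6-N7, a triple bond as drawn, ends as a double bond. N7-O8 is drawn as a single bond on both sides of the reaction. The whole change, with its labels, is `CC(C)[C:6]#[N+:7][O-:8].C/[CH:5]=[CH:9]/C>>CC(C)[C:6]1=[N:7][O:8][C@H:9](C)[C@H:5]1C`.

One partner is `CC(C)[C:6]#[N+:7][O-:8]`, a nitrile oxide with the reacting chain C6, N7, O8. N7 carries a formal positive charge and O8 a formal negative charge. C6 bears an isopropyl group, attached through its central carbon, which holds two methyl groups; N7 and O8 bear no substituent. The other partner is `C/[CH:5]=[CH:9]/C`, an alkene. Each of its alkene carbons, C5 and C9, bears one methyl group and one hydrogen, and the two methyl groups stand on opposite sides of the double bond as drawn. At the transition state, the reacting atoms form a ring of five atoms.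

The product is `CC(C)[C:6]1=[N:7][O:8][C@H:9](C)[C@H:5]1C`, an isoxazoline with no formal charges. Its ring runs C6, N7, O8, C9, C5 and back to C6. The isopropyl group ends up on C6, the ring carbon double-bonded to N7. O8 stands in the ring between N7 and C9. One methyl group and one hydrogen remain on C9, and one methyl group and one hydrogen remain on C5, which lies between C9 and C6. Both C5 and C9 are stereocentres, each with its configuration specified in the drawn product.

A card of this reaction's class is counted over 30 reactions that we have computed ourselves, each with a path that joins its two ends; each is, as drawn, a 1,3-dipolar cycloaddition of a nitrile oxide to an alkene; all of them pair a nitrile oxide with an (E)-1,2-disubstituted alkene, come from parent structures in which the group on the nitrile oxide's carbon and the (E) group across the double bond from the methyl group are varied, and have 9 to 11 non-hydrogen atoms in all. A barrier counts from the separated molecules; all energies are electronic, at ωB97M-V/def2-TZVP//B3LYP-D3(BJ)/def2-SVP in the gas phase. On the card the middle eight tenths of the barriers run from 8.8 kcal/mol to 14.7 kcal/mol, around a median of 11.7 kcal/mol. How far such an estimate carries, the members show: left out in turn and given the median of the others, they are missed by 2.4 kcal/mol on the mean; for 43% of them the estimate lies within two kcal/mol. This reaction's own estimate, made without it, is 11.4 kcal/mol. Calculated, the barrier is 14.6 kcal/mol. Among the card's barriers this one lies at the upper edge of the span that holds eight of ten. At 3.2 kcal/mol too low, the estimate's miss is larger than the card's mean error of 2.4 kcal/mol. At the saddle point, C6-C5 measures 2.12 Å to 2.23 Å in eight of ten of the card's reactions, 2.19 Å by the card's estimate and 2.20 Å in the calculation; O8-C9 measures 2.19 Å to 2.61 Å in eight of ten of the card's reactions, 2.39 Å by the card's estimate and 2.37 Å in the calculation. Judged by how far the bond changes have come, the transition state is early.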